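`C=C/[CH:9]=[N+:8](/C)[O-:4].C[CH:1]=[O:3]`

Ring of five reacting atoms at the saddle point: C9, N8, O4, C1 and O3. Its shape is exo. The step as drawn: `C=C/[CH:9]=[N+:8](/C)[O-:4].C[CH:1]=[O:3]>>C=C[C@@H:9]1[N:8](C)[O:4][C@H:1](C)[O:3]1`.

Reading the left side: C9 carries a vinyl group and is double-bonded to N8. N8 holds the positive formal charge, a methyl group and O4, and O4 holds the negative formal charge. In the partner, C1 carries a methyl group and is double-bonded to O3. Reading the right side: C9-O3 forms, and O4-C1 forms. C9-N8 drops to a single bond, and O3-C1 drops to a single bond. As drawn, from left to right, this step is a 1,3-dipolar cycloaddition of a nitrone to a carbonyl group.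

The saddle point and the minima on both sides were optimised at B3LYP-D3(BJ)/def2-SVP, and every other level in these notes is a single point on those geometries. How high is the barrier at the geometry's own level? Where does each other level put it, and where does each put the reaction energy?

For these notes, the level is B3LYP-D3(BJ)/def2-SVP in the gas phase and the energies are given in electronic energy, unless something else is named; a barrier is counted from the separated molecules. The calculation gives a barrier in electronic energy above the separated molecules at B3LYP-D3(BJ)/def2-SVP in the gas phase that comes to 8.0 kcal/mol. For the two sides of the step it has a reaction energy in electronic energy between the separate, relaxed molecules of the two sides at B3LYP-D3(BJ)/def2-SVP in the gas phase that comes to -12.0 kcal/mol.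

Now the basis sets, with the functional kept. Next on the list comes a barrier in electronic energy above the separated molecules at B3LYP-D3(BJ)/6-31G(d)//B3LYP-D3(BJ)/def2-SVP in the gas phase that comes to 7.0 kcal/mol. Beside it stands a reaction energy in electronic energy between the separate, relaxed molecules of the two sides at B3LYP-D3(BJ)/6-31G(d)//B3LYP-D3(BJ)/def2-SVP in the gas phase that comes to -13.9 kcal/mol. The third basis set brings a barrier in electronic energy above the separated molecules at B3LYP-D3(BJ)/def2-TZVP//B3LYP-D3(BJ)/def2-SVP in the gas phase that comes to 12.5 kcal/mol. For the two sides, note a reaction energy in electronic energy between the separate, relaxed molecules of the two sides at B3LYP-D3(BJ)/def2-TZVP//B3LYP-D3(BJ)/def2-SVP in the gas phase that comes to -5.6 kcal/mol. Set against B3LYP-D3(BJ)/def2-SVP, B3LYP-D3(BJ)/def2-TZVP//B3LYP-D3(BJ)/def2-SVP raises the barrier, counted from the separated molecules, by 4.5 kcal/mol, both in electronic energy in the gas phase.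

Now keep the basis set of the geometry's level and change the functional. This step then has a barrier in electronic energy above the separated molecules at PBE0-D3(BJ)/def2-SVP//B3LYP-D3(BJ)/def2-SVP in the gas phase that comes to 6.2 kcal/mol. Its two sides give a reaction energy in electronic energy between the separate, relaxed molecules of the two sides at PBE0-D3(BJ)/def2-SVP//B3LYP-D3(BJ)/def2-SVP in the gas phase that comes to -18.3 kcal/mol. Set against B3LYP-D3(BJ)/def2-SVP, PBE0-D3(BJ)/def2-SVP//B3LYP-D3(BJ)/def2-SVP lowers the barrier, counted from the separated molecules, by 1.8 kcal/mol, both in electronic energy in the gas phase.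

Two levels remain, and each differs from the geometry's level in functional and in basis set. One of them brings a barrier in electronic energy above the separated molecules at ωB97X-D/def2-TZVP//B3LYP-D3(BJ)/def2-SVP in the gas phase that comes to 12.2 kcal/mol. With it goes a reaction energy in electronic energy between the separate, relaxed molecules of the two sides at ωB97X-D/def2-TZVP//B3LYP-D3(BJ)/def2-SVP in the gas phase that comes to -13.0 kcal/mol. Set against B3LYP-D3(BJ)/def2-SVP, ωB97X-D/def2-TZVP//B3LYP-D3(BJ)/def2-SVP raises the barrier, counted from the separated molecules, by 4.2 kcal/mol, both in electronic energy in the gas phase. The remaining one has a barrier in electronic energy above the separated molecules at ωB97M-V/def2-TZVP//B3LYP-D3(BJ)/def2-SVP in the gas phase that comes to 7.7 kcal/mol. Beside that barrier stands a reaction energy in electronic energy between the separate, relaxed molecules of the two sides at ωB97M-V/def2-TZVP//B3LYP-D3(BJ)/def2-SVP in the gas phase that comes to -18.9 kcal/mol. Set against B3LYP-D3(BJ)/def2-SVP, ωB97M-V/def2-TZVP//B3LYP-D3(BJ)/def2-SVP moves the barrier, counted from the separated molecules, by 0.3 kcal/mol, which counts as about the same, both in electronic energy in the gas phase.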